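What would somebody think on seeing `N1[CH2:6][N:1]=[CH:4][C@@:8]12O[CH2:9]2` beside `[nH]1[cH:6][n:1][cH:4][c:8]1O[CH3:9]`? The forecaster thought that a three-membered ring would open while a hydrogen shifts from one carbon to another. It reasoned that the product should be much the more stable side.

What do the drawn structures themselves say? In the reactant C8 is a spiro carbon, shared by a five-membered ring and a three-membered ring of C8, oxygen and C9. C6 is a methylene between two nitrogens and carries H6. In the product C9 is a methyl carbon on oxygen. Between the two pictures C9-C8 breaks, C6-H6 breaks and C9-H6 forms. At the saddle point the reacting atoms form a ring of five.

Where did the forecaster expect the cost to lie? It reasoned that H6 would have to reach C9 in a bent arrangement between two carbons. It thought that neither of these carbons should be good at bearing charge, but this is wrong for positive charge, which the amino nitrogen on C6 and the oxygen on C9 can each stabilise. It argued that the oxygen and the amino nitrogen on C8 would ease the loss of the carbon-carbon bond, but that the hydrogen shift would remain the expensive part. The forecaster concluded that the barrier should be high in spite of the driving force.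

What look did it expect for the transition state? The forecaster reasoned that the stable product should keep the transition state from being late. It also reasoned that the ring bond would have to be much weakened before C9 could take the hydrogen, so that it should not be early either. It therefore expected a central transition state. It pictured the hydrogen roughly between its two carbons, with the forming bond expected to be somewhat the longer of the two.

What geometry does the calculation give? The reactant has C9-C8 measuring 1.47 Å in the reactant as the data set optimised it and C6-H6 measuring 1.10 Å. The saddle point shows 1.86 Å for C9-C8 and 1.45 Å for C6-H6 and 1.60 Å for C9-H6 at the transition state. On the two bonds to H6: C9-H6 at the transition state, 1.60 Å, is longer than C6-H6, 1.45 Å. The product has C9-H6 measuring 1.09 Å in the product as the data set optimised it. The saddle point carries a single imaginary frequency of 1426i cm-1.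

How far has each bond changed there? A word on terms is needed: by bond order is meant the Wiberg bond order in the IAO basis, by charge the IAO charge, at B3LYP-D3(BJ)/def2-SVP on the data set's geometries. The calculation gives C9-C8 with a bond order of 0.38 at the transition state, C6-H6 with a bond order of 0.49 and C9-H6 with a bond order of 0.43. As shares of the whole change: C9-C8 has made 61% of its change in bond order, and C6-H6 has made 48% of its change in bond order. For the new bond, C9-H6 has made 45% of its change in bond order. On the hydrogen's two bonds: at the transition state, C6-H6 and C9-H6 are about equally far along. Over all three, the three forming and breaking bonds have made 51% of their change in bond order on average at the transition state.

What of the five-membered ring? The calculation gives N1-C6 with a bond order of 1.23, C8-C4 with a bond order of 1.21 and C4-N1 with a bond order of 1.60.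

Where does charge sit on the carbon that takes the hydrogen? The calculation gives C9 with a charge of -0.08 e in the reactant as the data set optimised it, set beside C9 with a charge of -0.18 e at the transition state.

How high is the barrier? For what comes now, energies are given in electronic energy at B97-D3/def2-mSVP in the gas phase, unless something else is named, and a barrier is counted from the reactant as the data set optimised it. The saddle point and the energies at B97-D3/def2-mSVP come from the data set of Grambow, Pattanaik and Green, which checked that the motion of the imaginary mode fits the bonds that change and reports no path followed down from the saddle point; ours, on the data set's geometries, are the bond orders, the charges and any energy named at B3LYP-D3(BJ)/def2-SVP. The data set lists this step in the opposite direction: the side told here as the reactant is the one that it lists as the product, and the barrier told here is counted from the data set's own energies of the saddle point and of that side. The calculation gives a barrier in electronic energy at B97-D3/def2-mSVP in the gas phase (above the reactant as the data set optimised it) that comes to 57.4 kcal/mol. For the two sides it gives a reaction energy in electronic energy at B97-D3/def2-mSVP in the gas phase (between the two sides as the data set optimised them) that comes to -30.4 kcal/mol. The way back has a reverse barrier in electronic energy at B97-D3/def2-mSVP in the gas phase (above the product as the data set optimised it) that comes to 87.8 kcal/mol.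

What became of the forecast? On the barrier: the blind forecast of 52.0 kcal/mol for the barrier in electronic energy at B97-D3/def2-mSVP in the gas phase (above the reactant as the data set optimised it) was 5.4 kcal/mol too low. On the look of the transition state: the blind forecast that the transition state would be central holds: the transition state is central. On the breaking bond to hydrogen: the blind forecast of 1.38 Å for C6-H6 at the transition state was 0.07 Å too short, which counts as a hit. On the forming bond to hydrogen: the forecast of 1.45 Å for C9-H6 was 0.15 Å too short, which counts as a hit.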